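Start with what the forecaster could see, and what was hidden. It could see the two drawn structures, the list of bonds that change, and the method; of the calculation's numbers it could see nothing. So let us look at the same drawings.

The reactant is `C[C:9]1=[CH:4]O[CH:1](O)[C:7]1=O`, a ring of five atoms: the ring oxygen, C1, C7, C9 and C4. C1 carries a hydroxyl group, C7 is the carbonyl carbon, C9 carries the methyl group, and C4 is joined to the ring oxygen. The product is `C[C:9](=[C:7]=O)[CH:4]1O[CH:1]1O`. What has to happen? C1-C7 breaks and C1-C4 forms. C1 and C4 are both bonded to the ring oxygen, so the new bond closes a ring of three atoms. C7, cut off from C1, stays attached to C9 alone and to its own oxygen. In the drawings C7-C9 rises to a double bond, while C9-C4 drops to a single bond. The reacting atoms C1, C7, C9 and C4 form a ring of four atoms at the transition state.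

How did the forecaster get from there to numbers? The forecaster reasoned that the reactant was a stabilised, conjugated arrangement and that the product joined two energetically expensive fragments. It reasoned that C1 would have to travel across the ring to reach C4 while the link between C7 and C9 rehybridised. The forecaster judged that neither the hydroxyl group on C1 nor the methyl group on C9 would give decisive help. The step was therefore expected to be costly. The forecaster argued that a product so much less stable than the reactant should pull the transition state toward the product side, so it expected a late one. The old bond should then be largely broken, and the new bond should be fairly well on its way.

Now to the calculation, geometry first. Where does the new bond stand at the saddle point? The optimised structure has C1-C4 at 1.82 Å at the transition state, on the way to C1-C4 at 1.46 Å at the product end of the path. The blind forecast of 1.95 Å for C1-C4 at the transition state came out 0.13 Å too long, which counts as a hit.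

And the old bond? It sets out with C1-C7 at 1.55 Å at the reactant end of the path, and the saddle point shows C1-C7 at 2.12 Å at the transition state. On this distance, the forecast of 2.15 Å for C1-C7 came out 0.03 Å too long, which counts as a hit.

You may ask whether this point is a true saddle. It has a single imaginary frequency of 854i cm-1. Within that motion, C1-C4 makes up 63% of the stretching of the two forming and breaking bonds in the imaginary mode.

Lengths tell you where the atoms are; for the bonding you need another quantity, and a convention with it: by bond order is meant the Wiberg bond order in the IAO basis, by charge the IAO charge. The calculation finds a bond order of 0.49 for C1-C4 at the transition state and a bond order of 0.32 for C1-C7. The two bonds that only change their order stand at a bond order of 1.44 for C7-C9 and a bond order of 1.21 for C9-C4. How far along is that? For the new bond, C1-C4 has made 50% of its change in bond order; for the old one, C1-C7 has made 65% of its change in bond order. On average the two forming and breaking bonds stand at 57% of their change in bond order. As to the course of the path, along the path the bonds change in one stage. That brings us to the place of the saddle point between the two ends: the blind forecast that the transition state would be late does not hold: the transition state is central.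

The energies come last, and they need their convention too: unless something else is named, an energy here is an electronic energy at B3LYP-D3(BJ)/def2-SVP in the gas phase, and a barrier is counted from the minimum at the reactant end of the path. Between the two minima the computed path has a reaction energy in electronic energy between the minima at the two ends of the path at B3LYP-D3(BJ)/def2-SVP in the gas phase that comes to 33.7 kcal/mol. How high is the climb? The saddle point stands for a barrier in electronic energy above the minimum at the reactant end of the path at B3LYP-D3(BJ)/def2-SVP in the gas phase that comes to 84.6 kcal/mol. The blind forecast of 55.0 kcal/mol for the barrier in electronic energy above the minimum at the reactant end of the path at B3LYP-D3(BJ)/def2-SVP in the gas phase came out 29.6 kcal/mol too low.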